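`COC[C@@H:6]([CH:2]=[CH2:9])[O:8][C:3](OC)=[CH2:4]`

Student: If a paper quotes one barrier for this rearrangement, how much of that number belongs to the level of theory it was obtained at?

Tutor: Begin with the bonds. One bond forms, C4-C9, between the two methylene ends of the molecule. One bond breaks, O8-C6, the link between the oxygen and the carbon that carries the methoxymethyl group. Read the rest off the drawing of the reactant `COC[C@@H:6]([CH:2]=[CH2:9])[O:8][C:3](OC)=[CH2:4]` and the product `COC/[CH:6]=[CH:2]/[CH2:9][CH2:4][C:3](OC)=[O:8]`. C3-O8 rises to a double bond, and the product has an ester group there. C6-C2 rises to a double bond as well. C4-C3 drops to a single bond, and C2-C9 drops to a single bond. All six changes belong to the same step, written out as `COC[C@@H:6]([CH:2]=[CH2:9])[O:8][C:3](OC)=[CH2:4]>>COC/[CH:6]=[CH:2]/[CH2:9][CH2:4][C:3](OC)=[O:8]`. At the saddle point the reacting atoms form a ring of six atoms, and its shape is a boat.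

The saddle point and the minima on both sides of it were optimised at B3LYP-D3(BJ)/def2-SVP in the gas phase. Every other level is a single point on those structures. Two questions are open. What does going from the geometry's own level to each other level do to the barrier? And how high is the barrier at each of them?

A convention is needed before any energy: unless something else is named, an energy here is an electronic energy at B3LYP-D3(BJ)/def2-SVP in the gas phase, and a barrier is counted from the reactant at its lowest located minimum.

Take the shifts in turn, starting with the dispersion term, which is the one thing that separates the two levels closest in name. Here at B3LYP-D3(BJ)/def2-SVP, in electronic energy, the D3(BJ) dispersion term lowers the barrier, counted from the reactant at its lowest located minimum, by 1.5 kcal/mol. Keep the dispersion term and exchange the basis set next: set against B3LYP-D3(BJ)/def2-SVP, B3LYP-D3(BJ)/def2-TZVP//B3LYP-D3(BJ)/def2-SVP moves the barrier, counted from the reactant at its lowest located minimum, by 0.6 kcal/mol, which counts as about the same, both in electronic energy in the gas phase. Now come the levels with other names. For the next one, set against B3LYP-D3(BJ)/def2-SVP, M06-2X/6-31G(d)//B3LYP-D3(BJ)/def2-SVP raises the barrier, counted from the reactant at its lowest located minimum, by 7.8 kcal/mol, both in electronic energy in the gas phase. After that, set against B3LYP-D3(BJ)/def2-SVP, PBE0-D3(BJ)/def2-SVP//B3LYP-D3(BJ)/def2-SVP raises the barrier, counted from the reactant at its lowest located minimum, by 2.8 kcal/mol, both in electronic energy in the gas phase. For the remaining level, set against B3LYP-D3(BJ)/def2-SVP, ωB97X-D/6-311+G(d,p)//B3LYP-D3(BJ)/def2-SVP raises the barrier, counted from the reactant at its lowest located minimum, by 5.4 kcal/mol, both in electronic energy in the gas phase.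

With the shifts told, the heights themselves can be set side by side, each one carrying the name of its level, which is how you need to quote any of them. For this saddle point, the barrier in electronic energy above the reactant at its lowest located minimum in the gas phase, always with the saddle point and the minima on both sides as optimised at B3LYP-D3(BJ)/def2-SVP, comes to 17.5 kcal/mol at B3LYP-D3(BJ)/def2-SVP, 19.0 kcal/mol at B3LYP/def2-SVP, 16.9 kcal/mol at B3LYP-D3(BJ)/def2-TZVP, 25.4 kcal/mol at M06-2X/6-31G(d), 20.3 kcal/mol at PBE0-D3(BJ)/def2-SVP and 22.9 kcal/mol at ωB97X-D/6-311+G(d,p).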